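`CC(=O)[N-:6][N+:1](C)=[CH2:2].FC(F)(F)[C:8]#[CH:7]>>CC(=O)[N:6]1[N:1](C)[CH2:2][C:8](C(F)(F)F)=[CH:7]1`

`CC(=O)[N-:6][N+:1](C)=[CH2:2].C[C:8]#[CH:7]>>CC(=O)[N:6]1[N:1](C)[CH2:2][C:8](C)=[CH:7]1`

Taken from left to right as drawn, the one reaction is a 1,3-dipolar cycloaddition of an azomethine imine to an alkyne and so is the other.

The single change between the two structures is the group on C8: a trifluoromethyl group in the trifluoromethyl member, a methyl group in the methyl member. The left-hand side of each reaction holds two separate molecules. One is the same in both members: N1 carries a methyl group and a formal positive charge and is double-bonded to the methylene carbon C2, while N6, bonded to N1, carries an acetyl group and a formal negative charge. The other is a terminal alkyne with a triple bond between C7 and C8. The right-hand side of each reaction is one neutral molecule with a five-membered ring, whose ring atoms are N1, C2, C8, C7 and N6. Two bonds are new on that side: C2-C8 and N6-C7. No bond is lost outright. C2-N1 drops to a single bond, and C8-C7 is a double bond in place of the triple bond. The formal charges on N1 and N6 are gone. The varied group stands directly on C8, an atom whose bonds change: on the left-hand side it is bonded to an alkyne carbon, on the right-hand side to the ring carbon that carries the new bond to C2.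

Lower means further towards the negative; at 1.0 kcal/mol or less apart, two reaction energies are too close to call; what is compared throughout is the electronic reaction energy at B3LYP-D3(BJ)/def2-SVP; reactants and products keep their gas-phase structures, and the solvent model is applied to these in a single-point calculation; both reaction energies are defined alike: the difference between the separate, relaxed molecules of the two sides, with the left-hand side subtracted. In the gas phase, -73.2 kcal/mol is computed as the reaction energy of the trifluoromethyl member, -63.5 kcal/mol as that of the methyl member, so that the trifluoromethyl member lies 9.7 kcal/mol lower. The trifluoromethyl member's reaction energy in a conductor-like polarizable continuum model of acetonitrile amounts to -69.4 kcal/mol, the methyl member's to -59.0 kcal/mol: the trifluoromethyl member is lower in reaction energy by 10.4 kcal/mol. The difference, the methyl member's reaction energy less the trifluoromethyl member's, is itself a reaction energy: that of a formal exchange, the methyl member's reaction run forwards and the trifluoromethyl member's run backwards. Putting the conductor-like model of acetonitrile in place of the gas phase shifts the trifluoromethyl member's reaction energy by +3.8 kcal/mol and the methyl member's by +4.5 kcal/mol; the difference between the two changes by 0.7 kcal/mol, from +9.7 kcal/mol to +10.4 kcal/mol. In this class, where 79 pairs of 92 reactions are counted, by size, reaction energies shift by 5.1 kcal/mol in the median and differences change by 0.7 kcal/mol; eight in ten differences change by no more than 1.6 kcal/mol; a lower member can be named in the gas phase in 55 pairs: in the conductor-like model of acetonitrile the same member is lower in 52, the other in none, and the call is too close in 3; this pair is part of that count. For a pair of the class that was not counted, estimate the difference in the conductor-like model of acetonitrile by the one in the gas phase; eight times out of ten the two lie within 1.6 kcal/mol; in 52 of the 55 ranked pairs the lower member stays the same; for a single reaction energy the median shift is 5.1 kcal/mol, two times the difference's 0.7 kcal/mol or more; whether the continuum model is right in itself, these counts do not say. Held against that rule, this pair's difference changes by 0.7 kcal/mol, within the rule's 1.6 kcal/mol; the trifluoromethyl member stays the lower member, in the gas phase and in the conductor-like model of acetonitrile.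

How often such an estimate holds was counted on some computed cases of the class; for further cases it may hold less often.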